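The reactant `C=[C:2]1[O:3][C:1](=O)[C@:4]1(C)C(=O)N(C)C` is a four-membered lactone. C4 carries a methyl group and a dimethylamide group, attached through the amide carbonyl carbon, and it is drawn as a stereocentre. Its ring neighbours are C1, which bears a carbonyl oxygen, and C2, which bears an exocyclic methylene group. The ring oxygen O3 links C1 and C2. The step, with its reacting atoms labelled, is `C=[C:2]1[O:3][C:1](=O)[C@:4]1(C)C(=O)N(C)C>>C=[C:2]=[O:3].CN(C)C(=O)[C:4](C)=[C:1]=O`. The step drawn here, read from left to right, is a [2+2] cycloreversion of a 4-alkylidene beta-lactone to two ketenes.

Two molecules stand on the product side. One is `C=[C:2]=[O:3]`, the ketene built from the methylene carbon, C2 and O3. The other is `C[C:4](=[C:1]=O)C(=O)N(C)C`, the ketene in which C1 is the central carbon, with its oxygen on one side and C4 on the other, and C4 bears the methyl and dimethylamide groups. Two ring bonds are gone: C4-C2 breaks, and C1-O3 breaks. The other two ring bonds survive with a new character: C4-C1 rises to a double bond, and O3-C2 rises to a double bond. No pair of atoms unbonded in the reactant is bonded on the product side. C4 has three neighbours in the product and is drawn with no stereocentre.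

The energies are electronic, in the gas phase; both levels are run on one set of geometries, from B3LYP-D3(BJ)/def2-SVP; reaction energies are differences between the separate, relaxed molecules of the two sides. The reaction energy of this step is 24.8 kcal/mol at B3LYP-D3(BJ)/def2-SVP, 17.4 kcal/mol at B3LYP-D3(BJ)/def2-TZVP, a shift of -7.4 kcal/mol. For this class (54 counted steps), the shift has its median at -6.3 kcal/mol; -7.4 kcal/mol to -6.0 kcal/mol holds eight of ten; this step is among those counted and lies at the lower end of that span. With a further step of this class in hand, the estimate of the reaction energy at B3LYP-D3(BJ)/def2-TZVP is the value at B3LYP-D3(BJ)/def2-SVP less 6.3 kcal/mol, usually to within 1.1 kcal/mol, that span's farthest reach from its median; the margin tells how well the one level can stand in for the other in this class, not how accurate either is. Worked on this step, 24.8 kcal/mol less 6.3 kcal/mol makes 18.5 kcal/mol; the value computed at B3LYP-D3(BJ)/def2-TZVP is 17.4 kcal/mol; the difference, 1.1 kcal/mol, is inside the margin.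

How often such an estimate holds was counted on some computed cases of the class; for further cases it may hold less often.

B3LYP-D3(BJ)/def2-TZVP puts this step's reaction energy too low: on the same geometries ωB97M-V/def2-TZVP gives +25.1 kcal/mol.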